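Student: In `C/[CH:6]=[CH:3]/[CH:7]=[CH:5]/C.CN(C)C(=O)[C:8]#[CH:2]>>CN(C)C(=O)[C:8]1=[CH:2][C@@H:6](C)[CH:3]=[CH:7][C@H:5]1C`, how high is the barrier, and how far does the number differ from level to level?

Tutor: C6-C2 and C5-C8 are the two bonds that have to form. Read the labels along the chain of the diene: C6, C3, C7 and C5 stand in a row, with a methyl group on each end carbon, C6 and C5. In the alkyne, C2 is the end carbon that carries hydrogen, and C8 carries the dimethylamide group. So C6 meets C2, C5 meets C8, and the drawn product has a six-membered ring. The drawn structures show further changes. C6-C3 drops to a single bond, C7-C5 drops to a single bond, and C3-C7 rises to a double bond. C2-C8, a triple bond in the alkyne, is a double bond in the product. At the saddle point, the reacting atoms form a ring of six atoms.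

As drawn, from left to right, this step is a Diels-Alder reaction with an alkyne as the dienophile. Turning an acyl group about its bond to the alkyne carbon can give more than one saddle point, and only one of them is given here, so its barrier is not shown to be the lowest; a check of eight reactions of amide, aldehyde, trifluoromethyl ketone and diester alkynes (b3lyp-d3bj with def2-svp, up to five starts each) found two to four, the two lowest about the same in height on six, close on two.

The saddle point and the minima on both sides were optimised at B3LYP-D3(BJ)/def2-SVP. Two further levels, M06-2X/6-31G(d) and ωB97X-D/def2-TZVP, enter as single points on those same geometries. What does each of them do to the barrier of the geometry's own level? How high is the barrier at each level? And what does the reaction energy come to at each?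

Energies are given in electronic energy at B3LYP-D3(BJ)/def2-SVP in the gas phase and a barrier is counted from the separated molecules, unless something else is named. Take the shifts one level at a time. Starting with the first of the two, going from B3LYP-D3(BJ)/def2-SVP to M06-2X/6-31G(d)//B3LYP-D3(BJ)/def2-SVP, in electronic energy in the gas phase, raises the barrier, counted from the separated molecules, by 2.9 kcal/mol. With the second, going from B3LYP-D3(BJ)/def2-SVP to ωB97X-D/def2-TZVP//B3LYP-D3(BJ)/def2-SVP, in electronic energy in the gas phase, raises the barrier, counted from the separated molecules, by 7.3 kcal/mol.

Now the barriers themselves, in the same order of levels, with the geometry's own level at the head. Level after level on the same structures (the saddle point and the minima on both sides, from B3LYP-D3(BJ)/def2-SVP), the barrier in electronic energy above the separated molecules in the gas phase reads 11.0 kcal/mol at B3LYP-D3(BJ)/def2-SVP, 13.9 kcal/mol at M06-2X/6-31G(d) and 18.3 kcal/mol at ωB97X-D/def2-TZVP.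

That leaves the two ends of the step, the molecules at the start and the ring at the finish. The step comes with a reaction energy of -62.6 kcal/mol between the separate, relaxed molecules of the two sides, in electronic energy at B3LYP-D3(BJ)/def2-SVP in the gas phase. Next comes a reaction energy of -65.5 kcal/mol between the separate, relaxed molecules of the two sides, in electronic energy at M06-2X/6-31G(d)//B3LYP-D3(BJ)/def2-SVP in the gas phase. The third entry is a reaction energy of -61.8 kcal/mol between the separate, relaxed molecules of the two sides, in electronic energy at ωB97X-D/def2-TZVP//B3LYP-D3(BJ)/def2-SVP in the gas phase.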